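`C[C:3](C)=[CH:6]OC(F)(F)F.C1CC1[C:4](=[O:9])[O:5][OH:2]>>C[C:3]1(C)[C@H:6](OC(F)(F)F)[O:2]1.C1CC1[C:4]([OH:9])=[O:5]`

`C[C:3](C)=[CH:6]CC#N.C1CC1[C:4](=[O:9])[O:5][OH:2]>>C[C:3]1(C)[C@H:6](CC#N)[O:2]1.C1CC1[C:4]([OH:9])=[O:5]`

The two reactions shown share their class: either one, taken from left to right as drawn, is an epoxidation of an alkene by a peracid (the Prilezhaev reaction).

The single change between the two structures is the group on C6: a trifluoromethoxy group in the trifluoromethoxy member, a cyanomethyl group in the cyanomethyl member. The left-hand side of each reaction holds two molecules. One is the alkene, whose C3-C6 double bond joins a carbon bearing two methyl groups to a carbon bearing the varied group and one hydrogen. The other is the peracid, in which C4 carries the carbonyl oxygen O9 and the peroxy chain of O5, O2 and H2. The right-hand side holds an epoxide with a three-membered ring and cyclopropanecarboxylic acid. The right-hand side has three bonds that the left-hand side lacks: C3-O2 and C6-O2, which close the epoxide ring, and H2-O9, which completes the hydroxyl group of the acid. Two bonds are gone, O2-H2 and O2-O5. C3-C6 drops to a single bond, O5-C4 rises to a double bond, and C4-O9 drops to a single bond. On both sides the varied group sits directly on C6, an atom whose bonds change: on the left at one end of the double bond, on the right on a carbon of the epoxide ring. The atom bonded to C6 is an oxygen in the trifluoromethoxy member and a methylene carbon in the cyanomethyl member; that atom in turn carries the trifluoromethyl end and the cyano end, respectively.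

Reaction energies are ranked with their signs, the more negative being the lower, and not ranked at 1.0 kcal/mol or less apart; the reaction energies compared are electronic ones, for the gas phase; the structures of reactants and products were optimised once, at B3LYP-D3(BJ)/def2-SVP, and both levels use them; one definition serves both members: right-hand side less left-hand side, taken between the separate, relaxed molecules of the two sides.

The reaction energies at B3LYP-D3(BJ)/def2-SVP are -52.7 kcal/mol (the trifluoromethoxy member) and -51.6 kcal/mol (the cyanomethyl member); the difference comes to 1.1 kcal/mol, and the lower value belongs to the trifluoromethoxy member.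

The trifluoromethoxy member has a reaction energy of -49.6 kcal/mol at B3LYP-D3(BJ)/def2-TZVP, the cyanomethyl member one of -48.6 kcal/mol: too close to call, the difference being 1.0 kcal/mol.

The difference, the cyanomethyl member's reaction energy less the trifluoromethoxy member's, is what a formal exchange would cost or give: the cyanomethyl member's reaction forwards together with the trifluoromethoxy member's backwards.

Putting B3LYP-D3(BJ)/def2-TZVP in place of B3LYP-D3(BJ)/def2-SVP shifts the trifluoromethoxy member's reaction energy by +3.1 kcal/mol and the cyanomethyl member's by +3.0 kcal/mol; the difference reads +1.1 kcal/mol at B3LYP-D3(BJ)/def2-SVP and +1.0 kcal/mol at B3LYP-D3(BJ)/def2-TZVP and so changes by 0.1 kcal/mol.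

In this class, where 756 pairs of 492 reactions are counted, this change of level shifts a reaction energy by 2.8 kcal/mol and the difference within a pair by 0.2 kcal/mol, median sizes; in eight pairs out of ten the difference changes by at most 0.5 kcal/mol; of 418 pairs with a lower member at B3LYP-D3(BJ)/def2-SVP, that member is still the lower at B3LYP-D3(BJ)/def2-TZVP in 401, the other one in none, and the call is too close in 17; this pair is one of the pairs counted for the class.

For a pair of the class that was not counted, estimate the difference at B3LYP-D3(BJ)/def2-TZVP by the one at B3LYP-D3(BJ)/def2-SVP; eight times out of ten the two lie within 0.5 kcal/mol; the ranking is kept in 401 of 418 ranked pairs; for a single reaction energy the median shift is 2.8 kcal/mol: at least twice a difference's 0.2 kcal/mol; the counts compare one setting with the other and give no verdict on either level.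

The rule, applied to this pair, misses by 0.1 kcal/mol, within the 0.5 kcal/mol allowed; and a ranking is possible at B3LYP-D3(BJ)/def2-SVP (the trifluoromethoxy member lower) but not at B3LYP-D3(BJ)/def2-TZVP.

How often such an estimate holds was counted on some computed cases of the class; for further cases it may hold less often.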